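What happens, bond by bond, when `C/N=[C:9](/N)[C:7](=[O:1])[CH2:3]C>>[O+:1]#[C-:7].C/N=[C:9](/N)[CH2:3]C` runs from left to right?

Let us begin with the drawing on the left. C7 is a carbonyl carbon, joined by a double bond to O1, and it carries two carbon neighbours. On one side stands C3, a methylene carbon with a methyl group on it, and the two carbons make up an ethyl group. On the other side stands C9, which bears an amino group and a double bond to a nitrogen with a methyl group.

Now turn to the right-hand side. C7 and O1 stand alone as carbon monoxide, and the ethyl group sits directly on C9. Every atom of the left-hand structure appears again on the right: nothing is added, and one molecule gives two. The amino group and the methyl-bearing nitrogen stand on C9 on both sides, and none of their bonds changes.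

From those two drawings we can list the changes. One bond forms, C3-C9. Two bonds break, C3-C7 and C9-C7. C7-O1 is drawn double on the left and triple on the right. C3 exchanges one carbon partner for another, and C7 ends with O1 as its only neighbour. The three carbon-carbon bonds on this list connect C3, C7 and C9 pairwise. In the calculation, three of the four labelled atoms form a ring at the transition state, and a bond that changes lies outside it.

That leaves two things open. Where along the path does the transition state lie? And do the carbon-carbon bonds change together, or one after the other?

Two conventions come in here. The level is B3LYP-D3(BJ)/def2-SVP in the gas phase and the energies are given in electronic energy, unless something else is named; a barrier is counted from the minimum at the reactant end of the path. Also, by bond order is meant the Wiberg bond order in the IAO basis, by charge the IAO charge.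

Now keep your eye on the three distances around C7 and the bond orders beside them as we walk up the path. 25% into the stretch of the path in which the bonds change, the electronic energy at B3LYP-D3(BJ)/def2-SVP in the gas phase stands at 74.0 kcal/mol above the minimum at the reactant end of the path; C3-C9 is 2.15 Å long (bond order 0.19), C3-C7 is 2.06 Å long (0.50), C9-C7 is 1.43 Å long (1.04).

The top of the climb comes next. Where does it lie? The transition state lies at 35% of the stretch of the path in which the bonds change, and judged by how far the bond changes have come, the transition state is early. How high is it? The calculation gives a barrier in electronic energy above the minimum at the reactant end of the path at B3LYP-D3(BJ)/def2-SVP in the gas phase that comes to 79.3 kcal/mol, alongside a barrier in electronic energy above the minimum at the reactant end of the path at ωB97M-V/def2-TZVP//B3LYP-D3(BJ)/def2-SVP in the gas phase that comes to 84.8 kcal/mol.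

Now for the second question, the sequence among the bonds. As for the overall form, the path runs in one stage. Along the path C9-C7 lags behind C3-C9, and along the path C9-C7 lags behind C3-C7.

Next, walk on past the top of the climb. Look again at C7 and its two carbon neighbours, and at the energy there. 75% into the stretch of the path in which the bonds change, the electronic energy at B3LYP-D3(BJ)/def2-SVP in the gas phase stands at 45.7 kcal/mol above the minimum at the reactant end of the path; C3-C9 is 1.63 Å long (bond order 0.88), C3-C7 is 2.41 Å long (0.06), C9-C7 is 1.85 Å long (0.38). The point at 75% of that stretch is not the path's end: its energy stands 39.9 kcal/mol above the minimum at the product end of the path. The calculation closes with a reaction energy in electronic energy between the minima at the two ends of the path at B3LYP-D3(BJ)/def2-SVP in the gas phase that comes to 5.8 kcal/mol.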